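A: The step is `c1c[n:6]2[c:7]([n:9]1)[CH2:4]C2>>C(=C/[N:6]1C[CH2:4]1)/[N+:9]#[C-:7]`. The forecaster thought first of the imidazole ring, which would be destroyed in this one step.

B: What can be read off the drawing before any estimate?

A: The reactant has a five-membered ring fused to a four-membered ring. The product carries a three-membered ring on a vinyl chain, and the chain ends in an isocyanide group.

B: Which bonds change?

A: C4-C7 and C7-N6 break, and C4-N6 forms. C7 ends up bound to N9 alone.

B: What did the forecaster make of the cost?

A: The forecaster reasoned that the aromatic ring would be lost long before any new bond had formed. It argued that two sigma bonds would break while only one formed, and that the new bond would sit in a three-membered ring. The forecaster expected only partial compensation from opening the four-membered ring. It reasoned that all of this would go into the barrier.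

B: And the shape of the saddle point?

A: The forecaster judged that the step would be uphill overall and dominated by bond cleavage. It concluded that the transition state would be late, with both breaking bonds stretched. The forecaster expected C4-C7 to be the bond stretched furthest, since it would have to be cut for the new ring to close. It reasoned that C7-N6 should stretch less, with the N6 lone pair still donating into C7.

B: Now the calculation. How is a barrier counted here?

A: Barriers are counted from the minimum at the reactant end of the path; unless something else is named they are given in electronic energy, in the gas phase, at ωB97M-V/def2-TZVP//B3LYP-D3(BJ)/def2-SVP.

B: And what do the terms for bonds and atoms mean?

A: By bond order is meant the Wiberg bond order in the IAO basis, by charge the IAO charge, at B3LYP-D3(BJ)/def2-SVP.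

B: How high is the climb?

A: Keeping the structures of the saddle point and of the minima on both sides as B3LYP-D3(BJ)/def2-SVP gave them, the barrier in electronic energy above the minimum at the reactant end of the path in the gas phase is 85.7 kcal/mol at B3LYP-D3(BJ)/def2-SVP, 83.1 kcal/mol at M06-2X/def2-TZVP and 83.9 kcal/mol at ωB97M-V/def2-TZVP. The blind forecast of 52.0 kcal/mol for the barrier in electronic energy above the minimum at the reactant end of the path at ωB97M-V/def2-TZVP//B3LYP-D3(BJ)/def2-SVP in the gas phase lies 31.9 kcal/mol under the calculated value.

B: What motion carries the system over the top?

A: The saddle point has a single imaginary frequency of 614i cm-1. Of the stretching of the three forming and breaking bonds in the imaginary mode, C4-N6 makes up 66%.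

B: Take the bond to C4 that has to go.

A: The path opens with a C4-C7 distance of 1.52 Å at the reactant end of the path, and the saddle point has a C4-C7 distance of 2.30 Å at the transition state. The forecast of 2.15 Å for C4-C7 is 0.15 Å shorter than the calculated value and counts as a hit.

B: And the other breaking bond?

A: Here the path opens with a C7-N6 distance of 1.35 Å at the reactant end of the path, and the saddle point has a C7-N6 distance of 1.54 Å at the transition state. For this distance, the forecast of 1.95 Å for C7-N6 is 0.41 Å longer than the calculated value.

B: What about the new bond in the three-membered ring?

A: The saddle point has a C4-N6 distance of 1.81 Å, and the path ends with a C4-N6 distance of 1.45 Å at the product end of the path.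

B: Where does the charge on C7 go?

A: In the calculation the charge runs from 0.19 e on C7 at the reactant end of the path to -0.17 e on C7 at the transition state.

B: How far has each bond come by the top of the climb?

A: The optimised structure has C4-N6 with a bond order of 0.52, C4-C7 with a bond order of 0.26 and C7-N6 with a bond order of 0.91. Beside them stands C7-N9 with a bond order of 1.64.

B: And as a share of the whole change?

A: C4-N6 has covered 53% of the way to its product bond order. Next, C4-C7 has covered 75% of the way to its product bond order. For the remaining bond, C7-N6 has covered 26% of the way to its product bond order. This ring bond lags behind the new bond, so by this measure the guess that the ring would be lost long before any new bond had formed does not hold.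

B: Does that give one figure for the structure as a whole?

A: On average the three forming and breaking bonds stand at 51% of their change in bond order. Between the two breaking bonds, along the path C4-C7 changes before C7-N6. Overall, the path runs in one stage.

B: Where does that leave the position of the saddle point?

A: On that position, the blind forecast that the transition state would be late does not hold: the saddle point is central.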